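Look at the two molecules before anything else. The diene `[CH2:1]=[CH:5]/[CH:4]=[CH:9]/N(C)C` carries a dimethylamino group on C9, at one end of the chain C9, C4, C5, C1; the other end, C1, is a plain methylene. The alkene `[CH2:7]=[CH:8]C(=O)OC` carries a methyl ester group on C8, and C7 is its methylene end. What has to happen? C1-C8 forms and C9-C7 forms, C5-C4 rises to a double bond, C1-C5, C4-C9 and C7-C8 drop to single bonds, and you get the cyclohexene `COC(=O)[C@@H:8]1[CH2:1][CH:5]=[CH:4][C@H:9](N(C)C)[CH2:7]1`. In the drawn product C9 and C8 are separated by C7.

What would you say about the energies from the drawing alone? A forecaster reasoned that the amino group should push electron density into the diene. It reasoned that the ester group should pull density out of the alkene. With the two partners paired in this way, it expected a barrier below that of an unsubstituted diene and alkene. For the reaction energy, the forecaster argued that two new single bonds should outweigh the two pi bonds they replace, and it expected the lost conjugation of both partners to take something back.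

Now the numbers, and with them a convention: energies are given in electronic energy at ωB97M-V/def2-TZVP//B3LYP-D3(BJ)/def2-SVP in the gas phase, unless something else is named, and a barrier is counted from the separated molecules. For this endo saddle point, with its ring of six reacting atoms and with the ester carbonyl group s-cis to the C7-C8 double bond, the calculation gives a barrier of 19.0 kcal/mol in electronic energy above the separated molecules at ωB97M-V/def2-TZVP//B3LYP-D3(BJ)/def2-SVP in the gas phase. On the height of the climb, the blind forecast of 12.0 kcal/mol for the barrier in electronic energy above the separated molecules at ωB97M-V/def2-TZVP//B3LYP-D3(BJ)/def2-SVP in the gas phase came out 7.0 kcal/mol too low. The whole step comes out with a -39.0 kcal/mol reaction energy in electronic energy between the separate, relaxed molecules of the two sides at ωB97M-V/def2-TZVP//B3LYP-D3(BJ)/def2-SVP in the gas phase. The blind forecast of -37.0 kcal/mol for the reaction energy in electronic energy between the separate, relaxed molecules of the two sides at ωB97M-V/def2-TZVP//B3LYP-D3(BJ)/def2-SVP in the gas phase came out 2.0 kcal/mol too high, which counts as a hit.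

Is that the only barrier you can quote for this saddle point? Take the kinds of energy in turn. Zero-point energy is the vibrational energy that a molecule keeps even in its lowest vibrational state. Including it, you find a barrier of 20.8 kcal/mol in electronic energy with zero-point energy above the separated molecules at ωB97M-V/def2-TZVP//B3LYP-D3(BJ)/def2-SVP in the gas phase. The next kind in line yields a barrier of 19.9 kcal/mol in enthalpy above the separated molecules at ωB97M-V/def2-TZVP//B3LYP-D3(BJ)/def2-SVP in the gas phase. Then comes a barrier of 34.4 kcal/mol in free energy (harmonic, 1 atm) above the separated molecules at ωB97M-V/def2-TZVP//B3LYP-D3(BJ)/def2-SVP in the gas phase. Treat the low modes differently and you read a barrier of 35.1 kcal/mol in free energy (low modes after Grimme, 1 atm) above the separated molecules at ωB97M-V/def2-TZVP//B3LYP-D3(BJ)/def2-SVP in the gas phase. Change the standard state of the harmonic value and you have a barrier of 32.5 kcal/mol in free energy (harmonic, 1 M) above the separated molecules at ωB97M-V/def2-TZVP//B3LYP-D3(BJ)/def2-SVP in the gas phase.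

And from where do you count? The two partners can form a complex, and starting there the same saddle point stands at a barrier of 20.2 kcal/mol in electronic energy above the complex of the two partners at ωB97M-V/def2-TZVP//B3LYP-D3(BJ)/def2-SVP in the gas phase.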